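Here is `O=C1c2ccccc2C(=[O:8])N1Cc1c(F)ccc[c:2]1[NH:3][C:6]([c:4]1cccc[n:1]1)=[O:7]`, case A. Start at the far end, at a five-membered imide ring fused to a benzene ring. The imide nitrogen carries a methylene that leads to a second benzene ring, which holds fluorine on one flank of that methylene and C2 on the other. C2 is bonded to N3, which carries H3 and joins C6, the carbonyl carbon bearing O7. C6 continues through C4 into a pyridine ring, with N1 bonded to C4.

Beside it sits `Oc1cccc[c:15]1[NH:11][C:9]([CH2:10][c:14]1cc(-c2ccccc2)on1)=[O:12]`, case B. Start at its phenyl end, on a five-membered ring with oxygen and nitrogen bonded to each other. C14 of that ring carries the methylene C10, which joins C9, the carbonyl carbon bearing O12. C9 is bonded to N11, which carries H11 and C15 of a benzene ring with a hydroxyl on the neighbouring carbon. The source of both geometries and energies is the neural network potential OrbMol v2.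

At the moving part the two are alike: a carbonyl carbon bonded to a nitrogen that carries one hydrogen and one aromatic carbon. They part at the carbonyl carbon, where C6 is bonded to a pyridine ring and C9 to a methylene. They part again on the aromatic ring, where the neighbour of C2 bears the methylene leading to the imide and the neighbour of C15 bears a hydroxyl. Each shows a rotation around the bond from carbon to nitrogen in an N-aryl amide.

The side of O7 of case A is held by C2 in the form it leaves and by H3 in the form it reaches. C6-N3 of case A moves from 1.35 Å through 1.43 Å in the transition state to 1.37 Å. The potential approximates ωB97M-V with def2-TZVPD. The group joined through C6-C4 of case A turns as well. At the transition state the contact H3···O8 of case A comes to 2.1 Å; it is 3.3 Å in the form it leaves and 2.4 Å in the form it reaches. At the saddle point the contact H3···N1 of case A comes to 3.5 Å; it is 2.2 Å in the form it leaves and 4.1 Å in the form it reaches.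

C15 and H11 of case B trade places: C15 is on the side of O12 in the form it leaves, H11 in the form it reaches. The torsion O12-C9-N11-H11 of case B moves from about 175° through 53° in the transition structure to about 0°. The dihedral angle O12-C9-N11-C15 of case B moves from about 0° through -70° in the transition state to about -165°. At the saddle point C15 and H11 of case B straddle the carbonyl plane and lean toward O12. In the form it leaves C9-N11 of case B is 1.36 Å, at the transition state 1.45 Å, in the form it reaches 1.37 Å. C9-O12 of case B is 1.21 Å in the form it leaves, 1.20 Å in the transition structure and 1.21 Å in the form it reaches. A single way over the top was located per molecule, and more may exist. In the form it leaves the total of the bond angles around N11 of case B is 360°, at the transition state about 335°, in the form it reaches 358°. The group joined through C9-C10 of case B turns as well. The dihedral angle O12-C9-C10-C14 of case B is about -60° in the form it leaves, 16° in the transition state and about 45° in the form it reaches. N11-C15 of case B turns as well on the way.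

Barriers count from the starting form, in gas-phase electronic energy. The first path crosses a saddle point 19.2 kcal/mol above the start for case A, and the second makes a climb of 13.7 kcal/mol to the saddle point for case B. Each barrier comes from one starting conformer only. The step of case A ends 8.2 kcal/mol above its start. Case A has the higher barrier, 5.5 kcal/mol above that of case B. The end minus the start of case B comes to 0.6 kcal/mol, and the two count as level. These molecules differ in more than the groups beside the axis.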